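I start with the drawing. One reaction is `[Cl:4][C:3][Cl:9].CC(C)(c1cc(F)cc(F)c1)[C:7]#[CH:8]>>CC(C)(c1cc(F)cc(F)c1)[C:7]1=[CH:8][C:3]1([Cl:4])[Cl:9]`. The other is `[Cl:4][C:3][Cl:9].COC(=O)OC(C)(C)[C:7]#[CH:8]>>COC(=O)OC(C)(C)[C:7]1=[CH:8][C:3]1([Cl:4])[Cl:9]`. The carbene carbon is C3, and it carries Cl4 and Cl9 in both. The alkyne is terminal in both: C8 bears a hydrogen, and C7 bears a quaternary carbon with two methyl groups. So far the two reactions are identical. Two bonds must form, C3-C7 and C3-C8. C8-C7 drops to a double bond, and a ring closes.

What is changed? Only the third group on that quaternary carbon. One member has 3,5-difluorophenyl there, attached through a ring carbon. The other has methoxycarbonyloxy, attached through an oxygen. That group sits on neither C7 nor C8. It stands on the atom next to C7, so the change is one atom away from the reacting carbons.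

What would one expect from these structures alone? The forecaster reasoned that the carbene was electrophilic. It expected the barrier to sit lower when the triple bond kept more electron density. It thought the oxygen of the carbonate group would pull density strongly out of the alkyne. The aryl group should be a weaker inductive sink, with its fluorines remote. The forecaster concluded that the 3,5-difluorophenyl member would have the lower barrier. It also reasoned that the pull had to pass through a saturated carbon, and that this would keep the gap limited.

Now I need energies. The setting, unless another is named: electronic energy, ωB97M-V/def2-TZVP//B3LYP-D3(BJ)/def2-SVP, the gas phase, with a barrier measured from the separated molecules. On the order of the two barriers, the blind forecast that the 3,5-difluorophenyl member would have the lower barrier holds: the barrier in electronic energy above the separated molecules at ωB97M-V/def2-TZVP//B3LYP-D3(BJ)/def2-SVP in the gas phase for the 3,5-difluorophenyl member, 1.8 kcal/mol, is lower than that for the methoxycarbonyloxy member, 3.0 kcal/mol. The blind forecast of 1.5 kcal/mol for the gap by which the 3,5-difluorophenyl member would lie below the other, both barriers taken in electronic energy above the separated molecules at ωB97M-V/def2-TZVP//B3LYP-D3(BJ)/def2-SVP in the gas phase, came out 0.3 kcal/mol too large, which counts as a hit. I write the result down and commit to it: the barrier in electronic energy above the separated molecules at ωB97M-V/def2-TZVP//B3LYP-D3(BJ)/def2-SVP in the gas phase of the 3,5-difluorophenyl member lies 1.2 kcal/mol below that of the methoxycarbonyloxy member.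

Next I open up each transition state. The changed group stands on the carbon next to C7. The bond to ask about now is C3-C7, and C3-C8 comes beside it. I begin with the aryl member, where C3-C8 at the transition state of the 3,5-difluorophenyl member, 2.61 Å, is longer than C3-C7, 2.16 Å. Then I turn to the carbonate member, and C3-C7 at the transition state of the methoxycarbonyloxy member, 2.18 Å, is shorter than C3-C8, 2.61 Å.

How far have the bonds come? I fix the meaning of the measure: by bond order is meant the Wiberg bond order in the IAO basis, at B3LYP-D3(BJ)/def2-SVP. I compare the two saddle points directly: the two members are about the same in the C3-C8 distance, the C3-C7 distance, the mean share of their change in bond order that the two forming bonds have made and the synchronicity, all at the transition state. I place both on the path: the transition state is early in both members.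

Where does the step end? At the ring, and the reaction energy in electronic energy between the separate, relaxed molecules of the two sides at ωB97M-V/def2-TZVP//B3LYP-D3(BJ)/def2-SVP in the gas phase for the 3,5-difluorophenyl member, -68.1 kcal/mol, is higher than that for the methoxycarbonyloxy member, -69.2 kcal/mol. I close with the barriers at the level of the geometry: the barrier in electronic energy above the separated molecules at B3LYP-D3(BJ)/def2-SVP in the gas phase for the 3,5-difluorophenyl member, -3.5 kcal/mol, is lower than that for the methoxycarbonyloxy member, -1.9 kcal/mol.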